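`F[B-:3](F)([CH2:6][CH:9]=[CH2:4])[N+:7](Cc1ccco1)=[CH2:5]>>F[B:3](F)[N:7](Cc1ccco1)[CH2:5][CH2:4][CH:9]=[CH2:6]`

`COCC[N+:7]([B-:3](F)(F)[CH2:6][CH:9]=[CH2:4])=[CH2:5]>>COCC[N:7]([B:3](F)F)[CH2:5][CH2:4][CH:9]=[CH2:6]`

Each of the two reactions drawn here, read from left to right, is a transfer of the allyl group from boron to the imine carbon within the adduct of an allylborane with an imine, over a ring of six, giving an aminoborane.

The single change between the two structures lies in the substituent on N7: the 2-furyl member carries a 2-furyl group on the methylene bound to N7, and the methoxymethyl member carries a methoxymethyl group on that same methylene. Each reactant is a neutral molecule with formal charges on two neighbouring atoms. B3 is negative and bears two fluorines and an allyl group, attached through C6; N7 is positive, bound to B3 and doubly bound to the methylene carbon C5. In both reactions C4-C5 forms and C6-B3 breaks. In the same step N7-C5 drops to a single bond, C4-C9 drops to a single bond, and C9-C6 rises to a double bond. The changed group stands neither on an atom that gains or loses a bond nor on a neighbour of one: a methylene and N7 lie between it and C5, and likewise between it and B3. Each product is a neutral aminoborane. N7 has single bonds to B3, to C5 and to the methylene bearing the changed group; B3 has three bonds, two of them to fluorine; and C5 heads a four-carbon chain running through C4 and C9 to C6.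

Gaps of 1.0 kcal/mol or less are left uncalled; the level and the medium stay the same throughout: B3LYP-D3(BJ)/def2-SVP, in the gas phase; for either member a barrier is the height above the reactant at its lowest located minimum; both kinds of energy are computed on one set of geometries, optimised at B3LYP-D3(BJ)/def2-SVP, with the harmonic frequencies from there; the zero-point-corrected energy is the electronic energy plus the zero-point energy of the harmonic vibrations. The members are compared by their boat transition states, and the chair ones are left out.

For the 2-furyl member the barrier in electronic energy is 10.2 kcal/mol, for the methoxymethyl member it is 11.4 kcal/mol; between the two lies a gap of 1.2 kcal/mol, the 2-furyl member being the lower.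

In the zero-point-corrected energy the barrier is 10.5 kcal/mol for the 2-furyl member and 11.8 kcal/mol for the methoxymethyl member; the 2-furyl member's is the lower by 1.3 kcal/mol.

Between electronic energy and the zero-point-corrected energy the two barriers move by +0.3 kcal/mol (the 2-furyl member) and +0.4 kcal/mol (the methoxymethyl member); the methoxymethyl member's barrier less the 2-furyl member's makes a gap of +1.2 kcal/mol before the change and of +1.3 kcal/mol after, a move of 0.1 kcal/mol.

For the 101 pairs counted in this class, which 97 reactions make up, a single barrier moves by a median of 0.3 kcal/mol, the gap of a pair by a median of 0.1 kcal/mol, signs left aside; eight of ten gaps stay within 0.2 kcal/mol; the order that is called in electronic energy, in 71 pairs, stands in the zero-point-corrected energy in 69, is turned round in none and is too close to call in 2; the count takes in this pair too.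

As for a further pair of this class, the gap in electronic energy carries over to the zero-point-corrected energy as it is, within 0.2 kcal/mol in eight cases of ten; against a gap's 0.1 kcal/mol, a barrier's own median move is 0.3 kcal/mol: twice as much or more; these numbers leave aside how near the harmonic treatment comes to the truth.

For this pair the gap's move is 0.1 kcal/mol: within the 0.2 kcal/mol that covers eight cases of ten; the 2-furyl member has the lower barrier in electronic energy and in the zero-point-corrected energy alike: the order holds.

How often such an estimate holds was counted on some computed cases of the class; for further cases it may hold less often.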